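`C[N+:2](=[CH2:9])[CH2-:7].CO[C:1]#[CH:6]>>CO[C:1]1=[CH:6][CH2:9][N:2](C)[CH2:7]1`

`C[N+:2](=[CH2:9])[CH2-:7].C1CC1[C:1]#[CH:6]>>C[N:2]1[CH2:9][CH:6]=[C:1](C2CC2)[CH2:7]1`

Taken from left to right as drawn, the one reaction is a 1,3-dipolar cycloaddition of an azomethine ylide to an alkyne and so is the other.

The methoxy member and the cyclopropyl member share one azomethine ylide on the left-hand side: N2 carries a methyl group, a double bond to C9 and a single bond to C7, with a positive formal charge on N2 and a negative one on C7. Its partner in each is an alkyne with the triple bond C1-C6, and C6 bears hydrogen. The right-hand side holds one uncharged molecule with a five-membered ring of N2, C9, C6, C1 and C7. C9-C6 and C7-C1 are new bonds, C9-N2 drops to a single bond, and C1-C6 is a double bond. No pair of atoms bonded on the left-hand side is unbonded on the right-hand side. The one changed group stands directly on C1 on both sides, bound through oxygen in the methoxy member and through a ring carbon in the cyclopropyl member.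

The reaction energies compared are electronic ones, from the single level B3LYP-D3(BJ)/def2-SVP; the structures of reactants and products were optimised once, in the gas phase, and both media use them; reaction energies are ranked with their signs, the more negative being the lower, and not ranked at 1.0 kcal/mol or less apart; one definition serves both members: right-hand side less left-hand side, taken between the separate, relaxed molecules of the two sides. Taken in the gas phase, the reaction energy is -95.9 kcal/mol in the methoxy member's case and -85.1 kcal/mol in the cyclopropyl member's, so that the methoxy member lies 10.8 kcal/mol lower. The reaction energies in a conductor-like polarizable continuum model of toluene are -93.7 kcal/mol (the methoxy member) and -82.9 kcal/mol (the cyclopropyl member); the difference comes to 10.8 kcal/mol, and the lower value belongs to the methoxy member. On paper, the cyclopropyl member's reaction forwards and the methoxy member's backwards add up to an exchange, whose energy is the cyclopropyl member's reaction energy less the methoxy member's. Between the gas phase and the conductor-like model of toluene the shifts in reaction energy are +2.2 kcal/mol for the methoxy member, +2.2 kcal/mol for the cyclopropyl member: the difference stays at +10.8 kcal/mol, the same to the tenth. In this class, where 545 pairs of 374 reactions are counted, a pair's difference changes by a median of 0.4 kcal/mol, against 2.3 kcal/mol for a reaction energy alone, both as sizes; in eight pairs out of ten the change is 0.8 kcal/mol or less; a lower member is named in the gas phase in 468 pairs; in the conductor-like model of toluene that member stays lower in 462, gives way in none, and the call is too close in 6; this pair is part of that count. For a pair of the class that was not counted, no correction is applied: the difference in the gas phase is taken over in the conductor-like model of toluene, and eight times out of ten that misses by 0.8 kcal/mol or less; in 462 of the 468 ranked pairs the lower member stays the same; for a single reaction energy the median shift is 2.3 kcal/mol, two times the difference's 0.4 kcal/mol or more; the 0.8 kcal/mol reflects how the differences scatter, not how accurate the continuum model is. In this pair the difference is the same to the tenth at both settings, within the rule's 0.8 kcal/mol; and the methoxy member keeps the lower reaction energy from the gas phase to the conductor-like model of toluene.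

How often such an estimate holds was counted on some computed cases of the class; for further cases it may hold less often.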